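`[F:4][C:2][F:9].COc1ccccc1C(C)(C)[C:5]#[CH:8]>>COc1ccccc1C(C)(C)[C:5]1=[CH:8][C:2]1([F:4])[F:9]`

`[F:4][C:2][F:9].CC(C)(c1ccc(F)cc1)[C:5]#[CH:8]>>CC(C)(c1ccc(F)cc1)[C:5]1=[CH:8][C:2]1([F:4])[F:9]`

One class holds both reactions shown: taken from left to right as drawn, either one is an addition of a singlet carbene to an alkyne (a cyclopropene forms).

One substituent on the aryl ring separates the two alkynes: the 2-methoxyphenyl member has a methoxy group on its benzene ring, the 4-fluorophenyl member a fluorine atom. On the left-hand side of each reaction stand two separate molecules. One is the same in both: a carbene, its carbon C2 carrying the two fluorines F4 and F9 and nothing else. The other is a terminal alkyne, with C8 bearing the hydrogen and C5 bearing a carbon with two methyl groups and the aryl ring. On the right-hand side stands one molecule, built around a three-membered ring of C2, C5 and C8. Reading across, the right-hand side has two bonds that the left-hand side lacks, C2-C8 and C2-C5, and both reactions make the same two. C8-C5 is a triple bond on the left and a double bond on the right, inside the ring. No bond drawn on the left is gone. On both sides of its reaction the changed group stands on the aryl ring. In the 2-methoxyphenyl member the methoxy oxygen is on the ring carbon next to the one joined to the dimethyl carbon; in the 4-fluorophenyl member the fluorine is on the ring carbon opposite that one. Either way the group stands on none of C2, C5 and C8 and on no atom next to them: the dimethyl carbon lies between C5 and the ring.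

A reaction energy is, for both members, the difference between the separate, relaxed molecules of the two sides, left-hand side subtracted from right-hand side; reactants and products keep their gas-phase structures, and the solvent model is applied to these in a single-point calculation; only the medium changes; the reaction energies stay electronic and at B3LYP-D3(BJ)/def2-SVP; which member has the lower, that is the more negative, reaction energy is said only for differences above 1.0 kcal/mol. The reaction energies in the gas phase are -60.1 kcal/mol (the 2-methoxyphenyl member) and -58.5 kcal/mol (the 4-fluorophenyl member); the two differ by 1.6 kcal/mol, with the 2-methoxyphenyl member the lower. For the reaction energy in a conductor-like polarizable continuum model of acetonitrile the calculation returns -59.8 kcal/mol for the 2-methoxyphenyl member and -58.2 kcal/mol for the 4-fluorophenyl member; the two differ by 1.6 kcal/mol, with the 2-methoxyphenyl member the lower. The difference, the 4-fluorophenyl member's reaction energy less the 2-methoxyphenyl member's, is what a formal exchange would cost or give: the 4-fluorophenyl member's reaction forwards together with the 2-methoxyphenyl member's backwards. Putting the conductor-like model of acetonitrile in place of the gas phase shifts the 2-methoxyphenyl member's reaction energy by +0.3 kcal/mol and the 4-fluorophenyl member's by +0.3 kcal/mol; the difference is +1.6 kcal/mol both times: unchanged to the tenth. For 177 pairs from 135 reactions of the class, the median shift of a reaction energy is 0.4 kcal/mol in size, the median change of a difference 0.3 kcal/mol; eight in ten differences change by 0.7 kcal/mol or less; of 79 pairs with a lower member in the gas phase, that member is still the lower in the conductor-like model of acetonitrile in 67, the other one in none, and the call is too close in 12; this pair was itself counted. Looking ahead to the next pair of this class, estimate the difference in the conductor-like model of acetonitrile by the one in the gas phase; eight times out of ten the two lie within 0.7 kcal/mol; the ranking is kept in 67 of 79 ranked pairs; the 0.3 kcal/mol of a difference compares with 0.4 kcal/mol for a reaction energy on its own: larger, though not double; agreement between the two settings is counted; the accuracy of the continuum model is a separate matter. The rule holds exactly here: the difference is the same to the tenth at both settings; in the gas phase as in the conductor-like model of acetonitrile, the lower reaction energy belongs to the 2-methoxyphenyl member.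

How often such an estimate holds was counted on some computed cases of the class; for further cases it may hold less often.

B3LYP-D3(BJ)/def2-SVP puts the gas-phase reaction energies too low: on the same geometries ωB97M-V/def2-TZVP gives -52.7 kcal/mol for the 2-methoxyphenyl member and -50.9 kcal/mol for the 4-fluorophenyl member.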